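`C[Si](C)(C)O[C:3]1=[CH:7][C@@H:2](C)[S:5](=O)(=O)[CH2:6]1`

One group is the whole difference. The group on C3 is trimethylsiloxy in `C[C@@H:2]1[CH:7]=[C:3](O[Si](C)(C)C)[CH2:6][S:5]1(=O)=O` and isopropyl in `CC(C)[C:3]1=[CH:7][C@H:2](C)[S:5](=O)(=O)[CH2:6]1`. I read the ring off the structures: C2, C7, C3, C6 and S5, five atoms, with two oxygens on S5 and a methyl group on C2. C3 and C7 share the ring's double bond.

Now the step, written out for the trimethylsiloxy member: `C[Si](C)(C)O[C:3]1=[CH:7][C@@H:2](C)[S:5](=O)(=O)[CH2:6]1>>C[Si](C)(C)O[C:3](/[CH:7]=[CH:2]/C)=[CH2:6].O=[S:5]=O`. C2-S5 breaks. C6-S5 breaks. Sulfur dioxide leaves, and the ring is gone. C2-C7 rises to a double bond, C3-C6 rises to a double bond, and C7-C3 drops to a single bond.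

Where does the group sit? Neither breaking bond touches C3. C3 is bonded directly to C6, and C6 loses its bond to S5. C2 lies two bonds from C3, through C7. I fix that: the group stands next to one atom that loses a bond.

That gives me my questions. What does the swap do to the barrier? Which breaking bond responds at the transition state? Where does the step end?

The barrier comes from the calculation, and I need its terms: the level is ωB97M-V/def2-TZVP//B3LYP-D3(BJ)/def2-SVP in the gas phase, the energies are given in electronic energy and a barrier is counted from the reactant at its lowest located minimum, unless something else is named. Across the pair, from the trimethylsiloxy member to the isopropyl member the barrier in electronic energy above the reactant at its lowest located minimum at ωB97M-V/def2-TZVP//B3LYP-D3(BJ)/def2-SVP in the gas phase goes up by 4.2 kcal/mol, from 29.4 kcal/mol to 33.6 kcal/mol.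

On to the transition states, where by bond order is meant the Wiberg bond order in the IAO basis, by charge the IAO charge, at B3LYP-D3(BJ)/def2-SVP. I start at C6, the atom beside the group. In the computed structures, C6-S5 at the transition state of the isopropyl member, 2.15 Å, is longer than that bond at the transition state of the trimethylsiloxy member, 2.05 Å. The same carbon carries charge: the charge on C6 at the transition state of the isopropyl member, -0.37 e, is more positive than that at the transition state of the trimethylsiloxy member, -0.41 e.

Next, the other breaking bond and the atoms around it. Here the two members are about the same in the C2-S5 distance, the charge on C2 and the charge on S5, all at the transition state.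

Now I look inside each member. For the trimethylsiloxy member, C2-S5 at the transition state of the trimethylsiloxy member, 2.43 Å, is longer than C6-S5, 2.05 Å. Its progress reads plainly: at the transition state of the trimethylsiloxy member, C2-S5 is further along than C6-S5. For the isopropyl member, C2-S5 at the transition state of the isopropyl member, 2.45 Å, is longer than C6-S5, 2.15 Å. As for the place on the path, the transition state is central in both members.

Where does the step end? The calculation compares the two sides: the reaction energy in electronic energy between the separate, relaxed molecules of the two sides at ωB97M-V/def2-TZVP//B3LYP-D3(BJ)/def2-SVP in the gas phase for the trimethylsiloxy member, 16.6 kcal/mol, is lower than that for the isopropyl member, 19.5 kcal/mol.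

I look at the two barriers once again. Here the barrier in electronic energy above the reactant at its lowest located minimum at B3LYP-D3(BJ)/def2-SVP in the gas phase for the trimethylsiloxy member, 15.1 kcal/mol, is lower than that for the isopropyl member, 19.5 kcal/mol.

Does the C6-S5 distance go along with the barrier here?

In this pair the lower barrier in electronic energy above the reactant at its lowest located minimum at ωB97M-V/def2-TZVP//B3LYP-D3(BJ)/def2-SVP in the gas phase goes with the shorter C6-S5 distance at the transition state.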